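Look at the reactant `CO[C:9]([S:2][CH2:8][CH:4]=[CH2:5])=[CH2:3]` before anything else. What sits on the reacting atoms? C9 carries a methoxy group, the sulfur S2 and the methylene end C3. S2 is bonded on to C8, and C8 leads into the vinyl unit made of C4 and C5. The product is `CO[C:9](=[S:2])[CH2:3][CH2:5][CH:4]=[CH2:8]`. Read the two structures side by side. C3-C5 forms. S2-C8 breaks. C9-S2 rises to a double bond, and so does C8-C4. C3-C9 drops to a single bond, and C4-C5 does likewise. At the transition state the reacting atoms form a ring of six atoms, and its shape is the boat.

How high would you place the climb from the structures alone? The forecaster reasoned that the breaking bond to sulfur is weak and that the long bonds to sulfur give an accommodating ring. It reasoned that the methoxy group on C9 should ease the step as well. Against that, the forecaster expected the boat to cost extra energy over a chair. For the reaction energy, the forecaster argued that a carbon-sulfur double bond is weaker than a carbonyl, so that the driving force should be limited. It thought that the methoxy group and the new carbon-carbon single bond would still leave the step releasing some energy.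

Now a convention, said once: what follows is electronic energy at ωB97M-V/def2-TZVP on geometries from B3LYP-D3(BJ)/def2-SVP in the gas phase wherever nothing else is named, with each barrier counted from the reactant at its lowest located minimum. For this saddle point the calculation finds a barrier of 28.1 kcal/mol in electronic energy above the reactant at its lowest located minimum at ωB97M-V/def2-TZVP//B3LYP-D3(BJ)/def2-SVP in the gas phase. On the barrier, then, the blind forecast of 29.0 kcal/mol for the barrier in electronic energy above the reactant at its lowest located minimum at ωB97M-V/def2-TZVP//B3LYP-D3(BJ)/def2-SVP in the gas phase was 0.9 kcal/mol too high, which counts as a hit. The blind forecast of -8.0 kcal/mol for the reaction energy in electronic energy between the separate, relaxed molecules of the two sides at ωB97M-V/def2-TZVP//B3LYP-D3(BJ)/def2-SVP in the gas phase was 8.4 kcal/mol too high.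

Which other numbers belong to the same saddle point? Start with the kind of energy. Zero-point energy is the vibrational energy that a molecule keeps even in its lowest vibrational state. Including it gives a barrier of 27.5 kcal/mol in electronic energy with zero-point energy above the reactant at its lowest located minimum at ωB97M-V/def2-TZVP//B3LYP-D3(BJ)/def2-SVP in the gas phase. Next in line comes a barrier of 27.1 kcal/mol in enthalpy above the reactant at its lowest located minimum at ωB97M-V/def2-TZVP//B3LYP-D3(BJ)/def2-SVP in the gas phase. One step on you meet a barrier of 28.4 kcal/mol in free energy (harmonic, 1 atm) above the reactant at its lowest located minimum at ωB97M-V/def2-TZVP//B3LYP-D3(BJ)/def2-SVP in the gas phase. With the low modes treated differently, you get a barrier of 28.1 kcal/mol in free energy (low modes after Grimme, 1 atm) above the reactant at its lowest located minimum at ωB97M-V/def2-TZVP//B3LYP-D3(BJ)/def2-SVP in the gas phase.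

What do other levels make of the same geometries? Side by side, the barrier in electronic energy above the reactant at its lowest located minimum in the gas phase, always with the saddle point and the minima on both sides as optimised at B3LYP-D3(BJ)/def2-SVP, comes to 20.2 kcal/mol at B3LYP-D3(BJ)/def2-SVP, 21.1 kcal/mol at B3LYP-D3(BJ)/def2-TZVP, 25.2 kcal/mol at M06-2X/6-31G(d), 22.3 kcal/mol at PBE0-D3(BJ)/def2-SVP and 28.1 kcal/mol at ωB97M-V/def2-TZVP. Against the geometry's own level, set against B3LYP-D3(BJ)/def2-SVP, M06-2X/6-31G(d)//B3LYP-D3(BJ)/def2-SVP raises the barrier, counted from the reactant at its lowest located minimum, by 5.1 kcal/mol, both in electronic energy in the gas phase. Likewise, set against B3LYP-D3(BJ)/def2-SVP, PBE0-D3(BJ)/def2-SVP//B3LYP-D3(BJ)/def2-SVP raises the barrier, counted from the reactant at its lowest located minimum, by 2.1 kcal/mol, both in electronic energy in the gas phase. And a solvent model? For acetonitrile, going from the gas phase to the SMD (solvation model based on density) continuum model of acetonitrile at B3LYP-D3(BJ)/def2-SVP, in electronic energy, moves the barrier, counted from the reactant at its lowest located minimum, by 0.0 kcal/mol, which counts as about the same. For toluene, going from the gas phase to the SMD (solvation model based on density) continuum model of toluene at B3LYP-D3(BJ)/def2-SVP, in electronic energy, moves the barrier, counted from the reactant at its lowest located minimum, by 0.3 kcal/mol, which counts as about the same.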